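`CC[N:8]=[N+:7]=[N-:5].C[C:1]#[C:9]c1ccco1`

Five atoms make up the ring in which the bonds change: N8, N7 and N5 of the azide, and C1 and C9 of the alkyne. The step, with labels on the reacting atoms, is drawn as `CC[N:8]=[N+:7]=[N-:5].C[C:1]#[C:9]c1ccco1>>CC[n:8]1[n:7][n:5][c:1](C)[c:9]1-c1ccco1`. The step drawn here, read from left to right, is a 1,3-dipolar cycloaddition of an azide to an alkyne.

On the left stand two molecules. The azide `CC[N:8]=[N+:7]=[N-:5]` is a chain of three nitrogen atoms: N8 bears the ethyl group, N7 in the middle carries the formal positive charge, and N5 at the open end carries the formal negative charge. The alkyne `C[C:1]#[C:9]c1ccco1` has its triple bond between C1 and C9: C1 bears the methyl group, and C9 bears the furan ring.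

On the right stands one molecule, `CC[n:8]1[n:7][n:5][c:1](C)[c:9]1-c1ccco1`. Two bonds form, N8-C9 and N5-C1, and they close the ring, so the two ends of the nitrogen chain are now joined to the two ends of the old triple bond. N7 links N8 and N5 inside the ring, and C9-C1 is a ring bond as well. The ethyl group stays on N8, the furan ring on C9 and the methyl group on C1, so the ethyl group and the furan ring stand on neighbouring ring atoms.

To follow the path, the terms come first. Here, energies are given in electronic energy at B3LYP-D3(BJ)/def2-SVP in the gas phase and a barrier is counted from the complex of the two partners, unless something else is named. In addition, bond orders are Wiberg bond orders in the IAO basis.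

Take the two pairs of atoms that must meet, N8 with C9 and N5 with C1. How far apart do they stand at a point on the way to the transition state? 25% of the way along the stretch of the path in which the bonds change, the electronic energy at B3LYP-D3(BJ)/def2-SVP in the gas phase lies 20.0 kcal/mol above the complex of the two partners; N8-C9 measures 2.29 Å (bond order 0.21), N5-C1 measures 2.17 Å (0.27).

Where on this stretch does the transition state lie? The transition state is reached at 29% of the stretch of the path in which the bonds change.

How high does this saddle point stand above the starting complex? The calculation gives a 20.2 kcal/mol barrier at B3LYP-D3(BJ)/def2-SVP in the gas phase, in electronic energy, above the complex of the two partners. Beside it stands a 24.1 kcal/mol barrier at ωB97M-V/def2-TZVP//B3LYP-D3(BJ)/def2-SVP in the gas phase, in electronic energy, above the complex of the two partners. The path runs in one stage.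

Is this transition state early or late? Early or late is judged here by the bond orders: on average the two forming bonds have come 21% of their way at the transition state (early under 40%, late over 60%), which makes it early; the place on the way, in per cent of the stretch, is a second measure.

Now the same two pairs, N8 with C9 and N5 with C1, on the other side of the transition state. What do they measure there? 76% of the way along the stretch of the path in which the bonds change, the electronic energy at B3LYP-D3(BJ)/def2-SVP in the gas phase lies 20.2 kcal/mol below the complex of the two partners; N8-C9 measures 1.77 Å (bond order 0.86), N5-C1 measures 1.50 Å (1.09).

At 76% of that stretch the path is not yet at its end: the energy there lies 47.8 kcal/mol above the minimum at the product end of the path. The step as a whole has a reaction energy of -68.0 kcal/mol at B3LYP-D3(BJ)/def2-SVP in the gas phase, in electronic energy, between the minima at the two ends of the path.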